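Which bonds have to change in `C[CH:1]=[C:9]=O.COC=[C:3]=[O:8]>>CO/C=[C:3]1\[C@H:1](C)[C:9](=O)[O:8]1`? C1-C3 and C9-O8 form. C1-C9 drops to a single bond, and C3-O8 drops to a single bond as well. The molecule with the methyl group brings C1 and C9, the molecule with the methoxy group brings C3 and O8, and the product holds all four atoms in a four-membered ring. The step drawn here, read from left to right, is a [2+2] cycloaddition of two ketenes to a 4-alkylidene beta-lactone (the diketene type).

What has to be known about any number for this step? The origin of its structures, to begin with. The saddle point and the minima on both sides were optimised at B3LYP-D3(BJ)/def2-SVP, and each further level is a single point on those geometries. Three questions stay open. How high is the barrier to this ring? How far does that number differ from one level to another? And what energy separates the two sides? One convention has to be settled here: barriers are counted from the separated molecules; unless something else is named they are given in electronic energy, in the gas phase, at B3LYP-D3(BJ)/def2-SVP.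

Take the differences from the geometry's own level, one at a time. What happens when only the basis set is exchanged? Going from B3LYP-D3(BJ)/def2-SVP to B3LYP-D3(BJ)/def2-TZVP//B3LYP-D3(BJ)/def2-SVP, in electronic energy in the gas phase, raises the barrier, counted from the separated molecules, by 2.5 kcal/mol. And when only the functional is exchanged, with the basis set kept? Going from B3LYP-D3(BJ)/def2-SVP to PBE0-D3(BJ)/def2-SVP//B3LYP-D3(BJ)/def2-SVP, in electronic energy in the gas phase, lowers the barrier, counted from the separated molecules, by 2.9 kcal/mol. Three levels remain, each differing from the geometry's own level in functional and in basis set. Here is the one whose functional appears nowhere else. Going from B3LYP-D3(BJ)/def2-SVP to M06-2X/6-311+G(d,p)//B3LYP-D3(BJ)/def2-SVP, in electronic energy in the gas phase, raises the barrier, counted from the separated molecules, by 1.5 kcal/mol. The next two share a functional and differ from each other in basis set. Going from B3LYP-D3(BJ)/def2-SVP to ωB97X-D/6-311+G(d,p)//B3LYP-D3(BJ)/def2-SVP, in electronic energy in the gas phase, raises the barrier, counted from the separated molecules, by 2.3 kcal/mol. What of the second in that pair? Going from B3LYP-D3(BJ)/def2-SVP to ωB97X-D/def2-TZVP//B3LYP-D3(BJ)/def2-SVP, in electronic energy in the gas phase, raises the barrier, counted from the separated molecules, by 3.5 kcal/mol.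

A difference leaves the height itself unnamed, and the height is the next thing to ask for, in the same order. The calculation starts from a barrier of 10.6 kcal/mol in electronic energy above the separated molecules at B3LYP-D3(BJ)/def2-SVP in the gas phase. With the basis set exchanged, the step has a barrier of 13.1 kcal/mol in electronic energy above the separated molecules at B3LYP-D3(BJ)/def2-TZVP//B3LYP-D3(BJ)/def2-SVP in the gas phase. With the functional exchanged, it has a barrier of 7.6 kcal/mol in electronic energy above the separated molecules at PBE0-D3(BJ)/def2-SVP//B3LYP-D3(BJ)/def2-SVP in the gas phase. The level with the functional of its own brings a barrier of 12.0 kcal/mol in electronic energy above the separated molecules at M06-2X/6-311+G(d,p)//B3LYP-D3(BJ)/def2-SVP in the gas phase. Of the pair sharing a functional, one brings a barrier of 12.9 kcal/mol in electronic energy above the separated molecules at ωB97X-D/6-311+G(d,p)//B3LYP-D3(BJ)/def2-SVP in the gas phase. The other brings a barrier of 14.1 kcal/mol in electronic energy above the separated molecules at ωB97X-D/def2-TZVP//B3LYP-D3(BJ)/def2-SVP in the gas phase.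

Now the reaction energies, in the same order of levels. The count begins with a -39.8 kcal/mol reaction energy in electronic energy between the separate, relaxed molecules of the two sides at B3LYP-D3(BJ)/def2-SVP in the gas phase. Next stands a -33.2 kcal/mol reaction energy in electronic energy between the separate, relaxed molecules of the two sides at B3LYP-D3(BJ)/def2-TZVP//B3LYP-D3(BJ)/def2-SVP in the gas phase. Then comes a -47.7 kcal/mol reaction energy in electronic energy between the separate, relaxed molecules of the two sides at PBE0-D3(BJ)/def2-SVP//B3LYP-D3(BJ)/def2-SVP in the gas phase. After it stands a -37.9 kcal/mol reaction energy in electronic energy between the separate, relaxed molecules of the two sides at M06-2X/6-311+G(d,p)//B3LYP-D3(BJ)/def2-SVP in the gas phase. The pair follows with a -38.7 kcal/mol reaction energy in electronic energy between the separate, relaxed molecules of the two sides at ωB97X-D/6-311+G(d,p)//B3LYP-D3(BJ)/def2-SVP in the gas phase. The sequence closes with a -38.8 kcal/mol reaction energy in electronic energy between the separate, relaxed molecules of the two sides at ωB97X-D/def2-TZVP//B3LYP-D3(BJ)/def2-SVP in the gas phase.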